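Look at what sits on the reacting atoms in `CC(=O)[N-:4]/[N+:6](C)=[N:2]/C.CO[CH:1]=[CH2:3]>>CO[C@H:1]1[N:2](C)[N:6](C)[N:4](C(C)=O)[CH2:3]1`. As drawn, from left to right, this step is a 1,3-dipolar cycloaddition of an azimine to an alkene. The azimine is a chain of three nitrogens, running N4, N6, N2. N4 is the end with the formal negative charge, and it bears an acetyl group. N6 is the middle atom, with the formal positive charge and a methyl group. N2 is the other end, doubly bonded to N6 and carrying a methyl group of its own. The alkene is methyl vinyl ether: C1 is its substituted carbon, with a methoxy group and one hydrogen, and C3 is a plain methylene end. Two bonds form: N2-C1 joins the methyl-bearing end of the chain to the methoxy-bearing carbon, and N4-C3 joins the acetyl-bearing end to the methylene carbon. N2-N6 drops to a single bond, and C1-C3 drops to a single bond. What is new in the product is an uncharged five-membered ring of C1, N2, N6, N4 and C3, with three nitrogens in a row and C1 now a stereocentre. Both barriers count from the separated molecules, at B3LYP-D3(BJ)/def2-SVP, with geometries and harmonic frequencies of that level, as ideal gases at 298.15 K and 1 atm each; in this class two molecules meet at the saddle point. From electronic to Gibbs free energy a barrier adds three changes: zero-point energy, thermal enthalpy, and entropy times minus the temperature. In electronic energy the barrier is 8.1 kcal/mol, in free energy 23.2 kcal/mol: this step's correction comes to +15.1 kcal/mol. Two molecules become one unit at the saddle point, so free motion turns into vibration: the entropy term alone comes to +14.5 kcal/mol. +15.4 kcal/mol is the median correction over 198 of the class's steps, and +14.1 kcal/mol to +16.4 kcal/mol holds four in five of them; the step told here lies inside that range. To estimate a further step of this class, add 15.4 kcal/mol to its electronic barrier and expect to be within 1.3 kcal/mol, as for at least four in five counted steps. For this step the sum is 23.5 kcal/mol, the computed barrier 23.2 kcal/mol: a gap of 0.3 kcal/mol, inside the margin. On the same geometries the more reliable ωB97M-V/def2-TZVP gives this step an electronic barrier of 15.8 kcal/mol.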